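`C/[N:9]=[C:6](\O)[CH:2]=[CH2:7]`

One bond has to be made here: C7-N9 forms, and that new bond ties the methylene end of the vinyl group to the imine nitrogen. Nothing is broken outright. The remaining changes are shifts of double bonds along the chain. C2-C7 drops to a single bond, C6-C2 rises to a double bond, and C6-N9 drops to a single bond. The open chain `C/[N:9]=[C:6](\O)[CH:2]=[CH2:7]` becomes `C[N:9]1[CH2:7][CH:2]=[C:6]1O`, with the hydroxyl group still on C6 and the methyl group still on N9. The whole step is `C/[N:9]=[C:6](\O)[CH:2]=[CH2:7]>>C[N:9]1[CH2:7][CH:2]=[C:6]1O`. At the saddle point the reacting atoms N9, C6, C2 and C7 form a ring of four atoms.

For someone planning a route, the number that counts is the height of the climb, and any such number belongs to a level of theory. The saddle point and the minima on both sides were optimised at B3LYP-D3(BJ)/def2-SVP in the gas phase; the other levels are single points on those geometries. How high is the barrier at the geometry's own level? What do the other two levels make of it? How much does the reaction energy move between them?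

A word on bookkeeping comes before any energy: barriers are counted from the minimum at the reactant end of the path; unless something else is named they are given in electronic energy, in the gas phase, at B3LYP-D3(BJ)/def2-SVP.

For the closure of this chain, the calculation gives a barrier of 48.8 kcal/mol in electronic energy above the minimum at the reactant end of the path at B3LYP-D3(BJ)/def2-SVP in the gas phase. The next level in line gives a barrier of 50.8 kcal/mol in electronic energy above the minimum at the reactant end of the path at M06-2X/def2-TZVP//B3LYP-D3(BJ)/def2-SVP in the gas phase. The remaining one gives a barrier of 49.5 kcal/mol in electronic energy above the minimum at the reactant end of the path at ωB97M-V/def2-TZVP//B3LYP-D3(BJ)/def2-SVP in the gas phase.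

Now the energy difference between the open chain and the closed product. The calculation gives a 21.2 kcal/mol reaction energy in electronic energy between the minima at the two ends of the path at B3LYP-D3(BJ)/def2-SVP in the gas phase. The second level returns a 19.9 kcal/mol reaction energy in electronic energy between the minima at the two ends of the path at M06-2X/def2-TZVP//B3LYP-D3(BJ)/def2-SVP in the gas phase. The third returns a 19.9 kcal/mol reaction energy in electronic energy between the minima at the two ends of the path at ωB97M-V/def2-TZVP//B3LYP-D3(BJ)/def2-SVP in the gas phase.

What remains is how each barrier stands against the one at the geometry's own level, taken in the same order of levels. According to the calculation, going from B3LYP-D3(BJ)/def2-SVP to M06-2X/def2-TZVP//B3LYP-D3(BJ)/def2-SVP, in electronic energy in the gas phase, raises the barrier, counted from the minimum at the reactant end of the path, by 2.0 kcal/mol. For the other level, going from B3LYP-D3(BJ)/def2-SVP to ωB97M-V/def2-TZVP//B3LYP-D3(BJ)/def2-SVP, in electronic energy in the gas phase, moves the barrier, counted from the minimum at the reactant end of the path, by 0.7 kcal/mol, which counts as about the same.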